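`CO/[CH:4]=[CH:1]/[CH:9]=[CH2:5].O=C(C1CC1)[CH:3]=[CH2:6]`

Question: how high is the barrier of this step at each level of theory applied to its saddle point, and how far does each value lie from the one at the level of the geometry?

The ring of atoms in which the bonds change has six members at the saddle point, C4, C1, C9, C5, C6 and C3, and it belongs to the reaction `CO/[CH:4]=[CH:1]/[CH:9]=[CH2:5].O=C(C1CC1)[CH:3]=[CH2:6]>>CO[C@@H:4]1[CH:1]=[CH:9][CH2:5][CH2:6][C@H:3]1C(=O)C1CC1`. On the left, one molecule has a double bond between C4 and C1 and another between C9 and C5, and C4 carries the methoxy group. The other molecule has a double bond between C6 and C3, and C3 carries the carbonyl group with its cyclopropyl ring. On the right, C5-C6 and C4-C3 are the two new bonds. C1-C4 drops to a single bond, C5-C9 drops to a single bond and C6-C3 drops to a single bond, while C9-C1 rises to a double bond. The step drawn here, read from left to right, is a Diels-Alder reaction.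

The saddle point, which is exo and has the carbonyl group s-cis to the C6-C3 double bond, and the minima on both sides were optimised at B3LYP-D3(BJ)/def2-SVP. Every other level is a single point on those geometries. Three questions are open. What barrier does each of the other levels give? What reaction energy does each give? How far does each barrier lie from the value at the level of the geometry?

The setting, unless another is named: electronic energy, B3LYP-D3(BJ)/def2-SVP, the gas phase, with a barrier measured from the separated molecules. The level of the geometry itself gives a barrier of 9.4 kcal/mol above the separated molecules, in electronic energy at B3LYP-D3(BJ)/def2-SVP in the gas phase. The first single point to take up gives a barrier of 19.7 kcal/mol above the separated molecules, in electronic energy at B3LYP/6-31G(d)//B3LYP-D3(BJ)/def2-SVP in the gas phase. Adding the dispersion term in that basis set gives a barrier of 8.6 kcal/mol above the separated molecules, in electronic energy at B3LYP-D3(BJ)/6-31G(d)//B3LYP-D3(BJ)/def2-SVP in the gas phase. The remaining single point, in the basis set of the geometry, gives a barrier of 13.1 kcal/mol above the separated molecules, in electronic energy at ωB97X-D/def2-SVP//B3LYP-D3(BJ)/def2-SVP in the gas phase.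

Now the reaction energies, in the same order of levels. The level of the geometry gives a -39.8 kcal/mol reaction energy between the separate, relaxed molecules of the two sides, in electronic energy at B3LYP-D3(BJ)/def2-SVP in the gas phase. The first single point gives a -31.5 kcal/mol reaction energy between the separate, relaxed molecules of the two sides, in electronic energy at B3LYP/6-31G(d)//B3LYP-D3(BJ)/def2-SVP in the gas phase. The second gives a -40.2 kcal/mol reaction energy between the separate, relaxed molecules of the two sides, in electronic energy at B3LYP-D3(BJ)/6-31G(d)//B3LYP-D3(BJ)/def2-SVP in the gas phase. The third gives a -47.4 kcal/mol reaction energy between the separate, relaxed molecules of the two sides, in electronic energy at ωB97X-D/def2-SVP//B3LYP-D3(BJ)/def2-SVP in the gas phase.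

That leaves the third question, the shift of each barrier against the level of the geometry. For the first single point, going from B3LYP-D3(BJ)/def2-SVP to B3LYP/6-31G(d)//B3LYP-D3(BJ)/def2-SVP, in electronic energy in the gas phase, raises the barrier, counted from the separated molecules, by 10.3 kcal/mol. For the second, going from B3LYP-D3(BJ)/def2-SVP to B3LYP-D3(BJ)/6-31G(d)//B3LYP-D3(BJ)/def2-SVP, in electronic energy in the gas phase, moves the barrier, counted from the separated molecules, by 0.8 kcal/mol: the two values count as about the same. For the third, going from B3LYP-D3(BJ)/def2-SVP to ωB97X-D/def2-SVP//B3LYP-D3(BJ)/def2-SVP, in electronic energy in the gas phase, raises the barrier, counted from the separated molecules, by 3.7 kcal/mol. Outside that comparison, ωB97M-V/def2-TZVP, which benchmarks usually find more accurate, gives this step a barrier of 16.5 kcal/mol and a reaction energy of -42.1 kcal/mol on the same geometries.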